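I start with the drawing: `C[CH2:3][OH:8].c1coc(C[CH:1]=[O:7])n1>>C[CH:3]=[O:8].c1coc(C[CH2:1][OH:7])n1`. C3 carries a methyl group, H3 and O8. O8 carries H8. C1 is a carbonyl carbon with O7 on it. A methylene group links C1 to an oxazole ring.

Now the bonds. H3-C3 and O8-H8 break. H3-C1 and H8-O7 form. C3-O8 rises to a double bond. C1-O7 drops to a single bond. I commit to that list. H3 and H8 both leave the partner with C3, and both land on the partner with C1. As drawn, from left to right, this step is an uncatalysed transfer of two hydrogens from an alcohol to a carbonyl group.

What would one look for from the structures alone? The forecaster reasoned that nothing would polarize the carbonyl group here. It reasoned that the barrier would have to pay for breaking a carbon-hydrogen bond and moving a hydride across to C1. The forecaster expected the two ends of the step to lie close in energy, and expected the transition state to sit near the middle of the path. The forecaster thought the proton H8 would be cheap to move, and the hydride H3 would be the heavy part. It expected H3-C3 to stretch before H3-C1 had formed to any comparable degree. It reasoned that H8 would run ahead and H3 would follow through the single saddle, so it concluded that the path would run in two stages.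

Now I go to the path, and I need my conventions. Unless something else is named, an energy here is an electronic energy at B3LYP-D3(BJ)/def2-SVP in the gas phase and a barrier is counted from the complex of the two partners. By bond order is meant the Wiberg bond order in the IAO basis.

The atoms to watch are H3 and H8. 5% of the way along the stretch of the path in which the bonds change, the electronic energy at B3LYP-D3(BJ)/def2-SVP in the gas phase lies 9.0 kcal/mol above the complex of the two partners; H3-C1 measures 1.90 Å (bond order 0.06), H8-O7 measures 1.66 Å (0.10), H3-C3 measures 1.11 Å (0.88), O8-H8 measures 0.97 Å (0.78).

Where does the transition state lie? 50% of the stretch of the path in which the bonds change lies before the transition state. The blind forecast that the transition state would be central holds: early or late is judged here by the bond orders: on average the four forming and breaking bonds have come 49% of their way at the transition state (early under 40%, late over 60%), which makes it central; the place on the way, in per cent of the stretch, is a second measure.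

How high is that transition state? The calculation gives a barrier of 31.9 kcal/mol at ωB97M-V/def2-TZVP//B3LYP-D3(BJ)/def2-SVP in the gas phase, in electronic energy, above the complex of the two partners. Beside it stands a barrier of 26.1 kcal/mol at B3LYP-D3(BJ)/def2-SVP in the gas phase, in electronic energy, above the complex of the two partners. The blind forecast of 38.0 kcal/mol for the barrier in electronic energy above the complex of the two partners at B3LYP-D3(BJ)/def2-SVP in the gas phase came out 11.9 kcal/mol too high.

Do H3-C3 and O8-H8 move in one go or one after the other? Along the path H3-C3 and O8-H8 change together. On H3 and its two carbons, the blind forecast that H3-C3 would change before H3-C1 along the path stays open: the calculation does not settle it. As for the shape of the path, the forecast that the path would run in two stages does not hold: the path runs in one stage.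

Next I watch H3-C1 and H8-O7. 75% of the way along the stretch of the path in which the bonds change, the electronic energy at B3LYP-D3(BJ)/def2-SVP in the gas phase lies 11.2 kcal/mol above the complex of the two partners; H3-C1 measures 1.11 Å (bond order 0.84), H8-O7 measures 0.98 Å (0.72), H3-C3 measures 1.73 Å (0.09), O8-H8 measures 1.51 Å (0.15). The point at 75% of that stretch is not the path's end: its energy stands 15.7 kcal/mol above the minimum at the product end of the path. In the calculation the step has a reaction energy of -4.5 kcal/mol at B3LYP-D3(BJ)/def2-SVP in the gas phase, in electronic energy, between the minima at the two ends of the path. At this level, those two ends lie further apart in energy than the forecaster expected, with the product end lower.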